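In `C1CO[B:6]([CH2:9][CH:2]=[CH2:5])O1.FC[CH:8]=[O:3]>>FC[C@@H:8]([CH2:5][CH:2]=[CH2:9])[O:3][B:6]1OCCO1`, two bonds form, C5-C8 and B6-O3, and one breaks, C9-B6. As drawn, from left to right, this step is an allylboration of an aldehyde. The boron partner is an allyl boronate. Its B6 stands in a five-membered dioxaborolane ring, bonded to two ring oxygens that are joined to each other by a two-carbon bridge, and its third bond goes to the allyl chain. That chain runs from the methylene carbon C9 through the methine carbon C2 to the terminal methylene carbon C5, with the double bond between C2 and C5. The other partner is fluoroacetaldehyde. Its carbonyl carbon C8 bears one hydrogen and a fluoromethyl group and is doubly bonded to O3. Neither molecule carries a formal charge. Three further bonds change their order as drawn. C5-C2 drops to a single bond and C2-C9 rises to a double bond, while O3-C8 drops to a single bond. The allyl chain is therefore attached to its new partner through C5, the end opposite to C9, and B6 exchanges its bond to carbon for a bond to oxygen. At the saddle point the reacting atoms C5, C8, O3, B6, C9 and C2 form a ring of six atoms, with the shape of a chair. The product is a borate ester. C8 is a stereocentre bearing O3, hydrogen, the fluoromethyl group and C5, and O3 links it to the intact dioxaborolane ring through B6. The new terminal alkene carbon is C9.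

On geometries from B3LYP-D3(BJ)/def2-SVP throughout: electronic energies in the gas phase, with barriers from the complex of the two partners. From the separated molecules this step's barrier at B3LYP-D3(BJ)/def2-SVP reads -2.2 kcal/mol: the minus sign means that the saddle point lies below them; they first bind to a complex 10.2 kcal/mol below them, and from that complex the barriers here are counted. One caution: in a basis of this size each partner borrows the other's basis functions once the two are close, which lowers the complex and the transition state by a few kcal/mol against the separated molecules (basis-set superposition). 8.0 kcal/mol at B3LYP-D3(BJ)/def2-SVP, 11.0 kcal/mol at B3LYP-D3(BJ)/def2-TZVP: this step's barrier moves by +3.0 kcal/mol between the two. Its class, 112 steps computed alike, has a median of +3.2 kcal/mol for that change, with eight of ten from +2.5 kcal/mol to +3.6 kcal/mol: this step lies inside that span. A next step of this class computed alike: its barrier at B3LYP-D3(BJ)/def2-SVP plus the class's median, give or take 0.7 kcal/mol, is what to expect at B3LYP-D3(BJ)/def2-TZVP: it held in eight of ten or more of these steps. This step's own sum, 11.2 kcal/mol, misses its barrier at B3LYP-D3(BJ)/def2-TZVP by 0.2 kcal/mol: within the allowance; taken as it is, the barrier at B3LYP-D3(BJ)/def2-SVP misses that at B3LYP-D3(BJ)/def2-TZVP by 3.0 kcal/mol; this step is one of the 112 steps counted.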